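Which groups sit at the reacting atoms in `CC(=O)[C:8]#[N+:6][N-:1]C.C[C:2]#[C:3]Br>>CC(=O)[c:8]1[n:6][n:1](C)[c:2](C)[c:3]1Br`? In the first molecule, an acetyl group sits on C8 and a methyl group on N1, and the chain C8, N6, N1 runs between them. In the second molecule, a methyl group sits on C2 and a bromine atom on C3. No reacting atom bears a hydrogen.

As drawn, from left to right, this step is a 1,3-dipolar cycloaddition of a nitrile imine to an alkyne.

How are the two molecules drawn? The first has a chain of three reacting atoms with separated formal charges: N6 is positive, N1 is negative, and C8 is joined to N6 by a triple bond. N6-N1 is drawn as a single bond between the two charged atoms. The second molecule is neutral, and its triple bond is C3-C2, with the bromine atom and the methyl group at its two ends.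

Which bonds are new? Two bonds form, each joining one end of the chain to one end of the triple bond of the second molecule. C8-C3 forms between the carbon that bears the acetyl group and the carbon that bears the bromine atom. N1-C2 forms between the nitrogen that bears a methyl group and the carbon that bears the other methyl group. Nothing breaks as drawn.

What do the reacting atoms form at the saddle point? There they form a ring of five atoms.

What stands at the end? The product is one neutral molecule with a new five-membered ring of C8, N6, N1, C2 and C3, and C8-N6 and C3-C2 are now bonds of that ring. The acetyl group, the bromine atom and both methyl groups stay on the atoms that bore them.

Barriers from the separated molecules, in electronic energy, in the gas phase, on geometries optimised at B3LYP-D3(BJ)/def2-SVP.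

-2.4 kcal/mol: by so much this step's barrier moves from M06-2X/def2-TZVP, 13.0 kcal/mol, to ωB97M-V/def2-TZVP, 10.6 kcal/mol.

In its class, 103 steps computed alike, the same change comes to -1.5 kcal/mol in the median and to between -2.1 kcal/mol and -1.1 kcal/mol in eight of ten: this step lies under the lower end of that span.

What to allow for on a next step of this class computed alike: 0.6 kcal/mol around the barrier at M06-2X/def2-TZVP with the class's median added, as in eight of ten or more of these steps.

This step's own sum, 11.5 kcal/mol, misses its barrier at ωB97M-V/def2-TZVP by 0.9 kcal/mol: more than the allowance.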